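One drawing is all there is to start from: `C[C:1]1([N:2]=O)[CH2:4][CH:7]1N>>C/[C:1]([CH2:4][N:2]=O)=[CH:7]/N`.

The forecaster thought of a single-step shift of the nitroso group from C1 to C4 coupled to the opening of the ring. What does the drawing itself allow anyone to say? C1 carries a methyl group and the nitroso group, and it sits in a three-membered ring with C4 and C7. C7 carries the amino group, and C4 is the ring's methylene. Comparing the two sides, C4-N2 forms, C7-C4 breaks, C1-N2 breaks, and C1-C7 rises to a double bond. The three-membered ring is gone on the right, and an open chain stands in its place.

What would such a step cost? The forecaster reasoned that two bonds would have to be largely broken before the new carbon-nitrogen bond repaid the effort. It argued that the nitroso group would also have to swing across the ring from C1 to C4. The forecaster inferred its barrier from these two costs. How far would the breaking bonds stretch at the top of the climb? The forecaster expected C1-N2 and C7-C4 to be far stretched but still unsevered. And how would the saddle point be balanced? The forecaster judged that bond orders lost and gained would roughly balance, and that the transition state would be central.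

Each of these claims can be tested, and the distances are the plainest place to start. Take the ring bond that has to open. The path runs from C7-C4 at 1.49 Å at the reactant end of the path to C7-C4 at 2.38 Å at the transition state. The forecast of 2.05 Å for C7-C4 was 0.33 Å too short.

The bond that holds the nitroso group on C1 comes under the same question. Here the calculation has C1-N2 at 1.44 Å at the reactant end of the path and C1-N2 at 1.55 Å at the transition state. The forecast of 1.95 Å for C1-N2 was 0.40 Å too long.

What of the bond being made? The saddle point has C4-N2 at 2.01 Å, and the path ends with C4-N2 at 1.49 Å at the product end of the path.

Is this structure a genuine saddle point, and what moves in it? The computed vibrations include a single imaginary frequency of 496i cm-1. Within that motion, C4-N2 makes up 52% of the stretching of the three forming and breaking bonds in the imaginary mode. The two breaking bonds supply the remainder: C1-N2 makes up 28% of the stretching of the three forming and breaking bonds in the imaginary mode, and C7-C4 makes up 20% of the stretching of the three forming and breaking bonds in the imaginary mode.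

Distances leave one thing open, which is how much bonding each contact still carries. Answering that needs a definition: by bond order is meant the Wiberg bond order in the IAO basis, by charge the IAO charge, at B3LYP-D3(BJ)/def2-SVP. The new contact has a C4-N2 bond order of 0.52 at the transition state. For the two breaking bonds, the bond order of C1-N2 at the transition state, 0.83, is larger than that of C7-C4, 0.18. The new double bond stands at a C1-C7 bond order of 1.10 at the transition state.

How far has each bond come, measured against its whole change? C7-C4 stands at 82% of its change in bond order. C4-N2 stands at 52% of its change in bond order, and C1-N2 stands at 23% of its change in bond order. Over the three, the three forming and breaking bonds have made 52% of their change in bond order on average. The blind forecast that the transition state would be central holds: this is a central transition state.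

Does the path divide into separate stages, and does any bond open the sequence? Along the path the bonds change in one stage. Along the path C7-C4 changes before C4-N2, and along the path C7-C4 changes before C1-N2.

Only the energies remain to be asked about, and their terms need fixing beforehand: unless something else is named, an energy here is an electronic energy at ωB97M-V/def2-TZVP on geometries from B3LYP-D3(BJ)/def2-SVP in the gas phase, and a barrier is counted from the minimum at the reactant end of the path. Do the two ends of the path stand apart? The step comes with a -6.1 kcal/mol reaction energy in electronic energy between the minima at the two ends of the path at ωB97M-V/def2-TZVP//B3LYP-D3(BJ)/def2-SVP in the gas phase. How high is the saddle point, and how much does the answer depend on the method chosen? Keeping the structures of the saddle point and of the minima on both sides as B3LYP-D3(BJ)/def2-SVP gave them, the barrier in electronic energy above the minimum at the reactant end of the path in the gas phase is 47.5 kcal/mol at B3LYP-D3(BJ)/def2-SVP, 57.2 kcal/mol at M06-2X/def2-TZVP and 56.0 kcal/mol at ωB97M-V/def2-TZVP. The blind forecast of 41.0 kcal/mol for the barrier in electronic energy above the minimum at the reactant end of the path at ωB97M-V/def2-TZVP//B3LYP-D3(BJ)/def2-SVP in the gas phase was 15.0 kcal/mol too low.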